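`COC(=O)C[N+:8](=[CH2:4])[O-:5].CC(=O)N[CH:1]=[CH2:9]`

What does exchanging the cyclopropyl group on C1 for an acetamido group do to the barrier and the transition state of this cycloaddition?

In `[CH2:4]=[N+:8]([O-:5])CC(=O)OC`, C4 is a methylene end doubly bonded to N8, and N8 also bears O5 and the carbon chain with the ester group. In `[CH2:9]=[CH:1]NC(C)=O`, the acetamido group sits on C1 and C9 is a methylene end. In `[CH2:9]=[CH:1]C1CC1`, the cyclopropyl group sits on C1 in its place. The acetamido reaction is drawn as `COC(=O)C[N+:8](=[CH2:4])[O-:5].CC(=O)N[CH:1]=[CH2:9]>>COC(=O)C[N:8]1[CH2:4][CH2:9][C@@H:1](NC(C)=O)[O:5]1`. C4-C9 and O5-C1 are the two new bonds. The varied group stands on C1, an atom that gains a bond.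

From the structures one would expect the nitrogen lone pair of the acetamido group to raise the alkene's occupied orbital strongly. The forecaster reasoned that C1 would then stabilize the developing carbon-oxygen bond. The cyclopropyl group was thought to raise that orbital only modestly. The forecaster judged that the partial loss of amide conjugation would weigh less than this donation. It concluded that the acetamido member would have the lower barrier, and it judged how wide the gap would be.

Unless something else is named, barriers are counted from the separated molecules and given in electronic energy, in the gas phase, at ωB97M-V/def2-TZVP//B3LYP-D3(BJ)/def2-SVP. The blind forecast that the acetamido member would have the lower barrier holds: the barrier in electronic energy above the separated molecules at ωB97M-V/def2-TZVP//B3LYP-D3(BJ)/def2-SVP in the gas phase for the acetamido member, 9.2 kcal/mol, is lower than that for the cyclopropyl member, 12.1 kcal/mol. Set side by side in the calculation, the barrier in electronic energy above the separated molecules at ωB97M-V/def2-TZVP//B3LYP-D3(BJ)/def2-SVP in the gas phase of the acetamido member lies 2.9 kcal/mol below that of the cyclopropyl member. The blind forecast of 2.5 kcal/mol for the gap by which the acetamido member would lie below the other, both barriers taken in electronic energy above the separated molecules at ωB97M-V/def2-TZVP//B3LYP-D3(BJ)/def2-SVP in the gas phase, came out 0.4 kcal/mol too small, which counts as a hit.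

Each transition state comes next. In each member the reacting atoms form a ring of five atoms, and the shape is endo in both. Charges are IAO charges and bond orders are Wiberg bond orders in the IAO basis, at B3LYP-D3(BJ)/def2-SVP. The two members are about the same in the mean share of their change in bond order that the two forming bonds have made and the charge on C4, all at the transition state. The transition state is early in both members.

The new bond on the varied carbon is O5-C1, and its partner is C4-C9. For the acetamido member, C4-C9 is further along than O5-C1 at the transition state of the acetamido member. On how evenly the two forming bonds change, the synchronicity at the transition state of the cyclopropyl member, 0.85, is larger than that at the transition state of the acetamido member, 0.78.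

The varied carbon itself comes next: the charge on C1 at the transition state of the acetamido member, 0.00 e, is more positive than that at the transition state of the cyclopropyl member, -0.07 e. At the other alkene carbon, C9, the acetamido member shows a charge of -0.34 e on C9 at the transition state of the acetamido member, and the cyclopropyl member shows a charge of -0.32 e on C9 at the transition state of the cyclopropyl member. On the oxygen, O5, the acetamido member shows a charge of -0.49 e on O5 at the transition state of the acetamido member, and the cyclopropyl member shows a charge of -0.47 e on O5 at the transition state of the cyclopropyl member.

At the end of the step, the reaction energy in electronic energy between the separate, relaxed molecules of the two sides at ωB97M-V/def2-TZVP//B3LYP-D3(BJ)/def2-SVP in the gas phase for the acetamido member, -39.9 kcal/mol, is lower than that for the cyclopropyl member, -38.1 kcal/mol. Last comes a second pair of barriers, where the barrier in electronic energy above the separated molecules at B3LYP-D3(BJ)/def2-SVP in the gas phase for the cyclopropyl member, 5.3 kcal/mol, is higher than that for the acetamido member, 0.9 kcal/mol.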